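At what point of its path does the saddle point of the step `C[C:8]#[N+:5][O-:6].COc1ccc(C[C:3]#[CH:2])cc1>>COc1ccc(C[c:3]2[c:8](C)[n:5][o:6][cH:2]2)cc1` lie, and where does that point stand among the steps of its class?

Two bonds have to be made: C8-C3, between the carbon of the nitrile oxide and the substituted carbon of the alkyne, and O6-C2, between the oxygen of the nitrile oxide and the alkyne carbon that carries hydrogen. C8-N5, a triple bond as drawn, drops to a double bond. C3-C2, also a triple bond as drawn, drops to a double bond. No atom is lost: every atom of the two starting molecules ends up in the product.

One of these molecules is `CC#[N+][O-]`, a linear chain of carbon, nitrogen and oxygen with a methyl group at its carbon end. The other is `C#CCc1ccc(OC)cc1`, a terminal alkyne joined through a methylene group to a benzene ring. The product is `COc1ccc(Cc2conc2C)cc1`.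

As drawn, from left to right, this step is a 1,3-dipolar cycloaddition of a nitrile oxide to an alkyne.

Now the reacting atoms, one at a time. C8 carries the methyl group, and it keeps that group in the product. N5 bears the formal positive charge of the drawn reactant and O6 the formal negative charge; the two are bonded to each other in the reactant and in the product. C2 carries one hydrogen, which stays on it. C3 carries the methylene group, and that group links it to the benzene ring, which has a methoxy group at the position opposite the methylene group.

The labels also give the connections in the product. Its ring runs C3, C8, N5, O6, C2 and back to C3, so the methyl-bearing carbon and the benzyl-bearing carbon are neighbours, and the carbon with the hydrogen stands between O6 and C3. The formal charges of the reactant are gone from the drawn product. At the saddle point, C8, N5, O6, C2 and C3 form a ring of five atoms.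

How far a bond has come means the share that it has made of its change in Wiberg bond order between the path's two ends; energies are electronic, at B3LYP-D3(BJ)/def2-SVP, in the gas phase, counted from the complex of the two partners.

This step's barrier is 18.3 kcal/mol and its reaction energy -73.2 kcal/mol.

The saddle point in numbers: C8-C3 2.25 Å (bond order 0.26) and O6-C2 2.26 Å (bond order 0.23).

There the two forming bonds have come 21% of their way on the mean; in its class, 120 steps computed alike, the median is 18% and eight of ten lie between 16% and 20%: this step lies at the upper edge of that span, within a point of its end.

These steps split at their median reaction energy, -76.2 kcal/mol: the more downhill half has its saddle points at a median of 17%, the other half at 19%: in this class the bonds have come less far at the saddle points of the more downhill steps; this step is of the less downhill half.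

Three classes computed alike, in the order of their median reaction energies, each with that median and with the median of how far the bonds have come at its saddle points: this step's own class, 120 steps: -76.2 kcal/mol, 18%; 56 steps of the kind a 1,3-shift of a silyl group from carbon to oxygen: -7.7 kcal/mol, 54%; 34 steps of the kind a [2+2] cycloreversion of a cyclobutanone to a ketene and an alkene: +22.7 kcal/mol, 52%.

Eight of ten or more of the steps of this step's class keep within 2 points of its median; allow for as much on a next step of the class; less far the more downhill that next step is.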